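`CC(O)([C:6](O)=[O:1])[CH:5](C)[NH2:8]>>[H]/[N:8]=[C:5](\C)C(C)(O)[CH:6](O)[OH:1]` Which has come furthest at the transition state: the bond between hydrogen and the amine-bearing carbon, the bond between hydrogen and the amine nitrogen, or one of the two new bonds from these hydrogens to the carbon and the oxygen of the carbonyl group? As drawn, an amino acid with a tertiary alcohol between the amine carbon and the carboxyl group turns into an imine with a geminal diol. C6-H5 and O1-H8 form; C5-H5 and N8-H8 break.

Reactant end of the path, transition state, product end: in that order, the Wiberg orders (IAO basis, at B3LYP-D3(BJ)/def2-SVP) of the bonds that change: C6-H5 0.00, 0.56, 0.92; O1-H8 0.02, 0.14, 0.84; C5-H5 0.93, 0.24, 0.00; N8-H8 0.90, 0.75, 0.00; C5-N8 1.01, 1.49, 1.91; C6-O1 1.76, 1.37, 0.97. In the ring of six reacting atoms, among the bonds that form or break the one furthest along at the transition state is C5-H5, which breaks, at 75% of its change in bond order; the one least far along is O1-H8, which forms, at 14%. C5 is the carbon that bears a methyl group and the amino group, and O1 is the carbonyl oxygen of the carboxyl group. The synchronicity at the transition state is 0.58: it is counted only over the bonds that form or break (C6-H5, O1-H8, C5-H5 and N8-H8), not over those that only change their order, and 1 would mean that all of them have gone through the same share of their change in bond order.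

In e, and once more in the order reactant end of the path, transition state, product end, the named atoms bear these IAO charges, at B3LYP-D3(BJ)/def2-SVP: H5 0.11, -0.07, 0.13; C5 0.00, 0.20, 0.20; N8 -0.55, -0.38, -0.44; H8 0.25, 0.30, 0.33; O1 -0.47, -0.60, -0.54; C6 0.50, 0.40, 0.28. H5 is the hydrogen that passes from the amine carbon to the carboxyl carbon C6, and at the transition state H5 is more negative than at the reactant end of the path, by 0.18 e, and than at the product end, by 0.20 e. C5 is drawn as a saturated carbon in the reactant and as the imine carbon in the product, and on the way to the transition state C5 has become more positive by 0.20 e: the largest such shift among the named atoms. The Wiberg orders of an atom's own changing bonds, summed at the reactant end of the path, then at the transition state, then at the product end: H5 (C6-H5 and C5-H5): 0.93, 0.80, 0.92, with its lowest value at the transition state; C5 (C5-H5 and C5-N8): 1.94, 1.73, 1.91, with its lowest value at the transition state. Where a labelled atom with two or more changing bonds is more negative at the transition state than at either end of the path, the sum of these bonds' orders is lowest at the transition state, by 0.10 or more against both ends, in 95 of every 100 such atoms in the steps computed for this set as this one was, neither lowest nor highest by that much in 5, and highest in 0; H5 belongs to the 95 with the lowest sum at the transition state. For this transfer of two hydrogens across the carbon chain the calculation gives a 72.5 kcal/mol barrier in electronic energy above the minimum at the reactant end of the path at ωB97M-V/def2-TZVP//B3LYP-D3(BJ)/def2-SVP in the gas phase.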